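Five atoms make up the ring in which the bonds change at the saddle point of `[CH:7]#[N+:9][NH-:8].CCC[C:1]#[C:4]C>>CCC[c:1]1[nH:8][n:9][cH:7][c:4]1C`: C7, N9 and N8 from one molecule, C1 and C4 from the other. As drawn, from left to right, this step is a 1,3-dipolar cycloaddition of a nitrile imine to an alkyne. In `[CH:7]#[N+:9][NH-:8]`, C7 carries one hydrogen and is triply bonded to N9, which bears the formal positive charge, while N8 carries one hydrogen and the formal negative charge. In `CCC[C:1]#[C:4]C`, C1 and C4 are the two carbons of the triple bond; C1 bears the propyl chain and C4 the methyl group. Two bonds must form, C7-C4 and N8-C1, and these close the ring of `CCC[c:1]1[nH:8][n:9][cH:7][c:4]1C`, where the propyl chain stands on C1 beside N8 and the methyl group on C4 beside C7. The saddle point and the minima on both sides were optimised at B3LYP-D3(BJ)/def2-SVP, and every other level here is a single point on those structures. What remains open cannot be read from the drawing. How high is the barrier, and what is the reaction energy? How far do those numbers differ from one level to the next?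

Unless something else is named, an energy here is an electronic energy at B3LYP-D3(BJ)/def2-SVP in the gas phase and a barrier is counted from the separated molecules. The geometry's own level gives a barrier that comes to 9.3 kcal/mol above the separated molecules, in electronic energy at B3LYP-D3(BJ)/def2-SVP in the gas phase. For the step as a whole, the calculation arrives at a reaction energy that comes to -106.5 kcal/mol between the separate, relaxed molecules of the two sides, in electronic energy at B3LYP-D3(BJ)/def2-SVP in the gas phase.

Turning to the single points, the step has a barrier that comes to 10.7 kcal/mol above the separated molecules, in electronic energy at M06-2X/6-31G(d)//B3LYP-D3(BJ)/def2-SVP in the gas phase, along with a reaction energy that comes to -112.5 kcal/mol between the separate, relaxed molecules of the two sides, in electronic energy at M06-2X/6-31G(d)//B3LYP-D3(BJ)/def2-SVP in the gas phase. Going from B3LYP-D3(BJ)/def2-SVP to M06-2X/6-31G(d)//B3LYP-D3(BJ)/def2-SVP, in electronic energy in the gas phase, raises the barrier, counted from the separated molecules, by 1.4 kcal/mol. A further single point brings a barrier that comes to 10.5 kcal/mol above the separated molecules, in electronic energy at PBE0-D3(BJ)/def2-TZVP//B3LYP-D3(BJ)/def2-SVP in the gas phase, along with a reaction energy that comes to -110.4 kcal/mol between the separate, relaxed molecules of the two sides, in electronic energy at PBE0-D3(BJ)/def2-TZVP//B3LYP-D3(BJ)/def2-SVP in the gas phase. Going from B3LYP-D3(BJ)/def2-SVP to PBE0-D3(BJ)/def2-TZVP//B3LYP-D3(BJ)/def2-SVP, in electronic energy in the gas phase, raises the barrier, counted from the separated molecules, by 1.2 kcal/mol.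

The remaining two levels share a functional and differ in basis set. One of them gives a barrier that comes to 12.2 kcal/mol above the separated molecules, in electronic energy at ωB97X-D/def2-SVP//B3LYP-D3(BJ)/def2-SVP in the gas phase, along with a reaction energy that comes to -115.4 kcal/mol between the separate, relaxed molecules of the two sides, in electronic energy at ωB97X-D/def2-SVP//B3LYP-D3(BJ)/def2-SVP in the gas phase. Going from B3LYP-D3(BJ)/def2-SVP to ωB97X-D/def2-SVP//B3LYP-D3(BJ)/def2-SVP, in electronic energy in the gas phase, raises the barrier, counted from the separated molecules, by 2.9 kcal/mol. The other gives a barrier that comes to 14.2 kcal/mol above the separated molecules, in electronic energy at ωB97X-D/def2-TZVP//B3LYP-D3(BJ)/def2-SVP in the gas phase, along with a reaction energy that comes to -107.4 kcal/mol between the separate, relaxed molecules of the two sides, in electronic energy at ωB97X-D/def2-TZVP//B3LYP-D3(BJ)/def2-SVP in the gas phase. Going from B3LYP-D3(BJ)/def2-SVP to ωB97X-D/def2-TZVP//B3LYP-D3(BJ)/def2-SVP, in electronic energy in the gas phase, raises the barrier, counted from the separated molecules, by 4.9 kcal/mol.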